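Let us take today's case straight from the drawings, so look at what sits where. One partner is `[CH:1]#[N+:5][O-:8]`: three heavy atoms in a row, C1 carrying a hydrogen, N5 drawn with a positive formal charge, O8 with a negative one. The other partner is `COC[C:9](C(=O)OC)=[CH2:2]`. Its double bond runs between C2 and C9. What does each end carry? C2 is a plain methylene end with two hydrogens. C9 bears two groups, a methyl ester group and a methoxymethyl group, and it has no hydrogen at all.

Now look at the product, `COC[C@@:9]1(C(=O)OC)[O:8][N:5]=[CH:1][CH2:2]1`. It holds a ring of five atoms as drawn: O8, N5, C1, C2 and C9. Which bonds are new? C1-C2 forms, and O8-C9 forms. Inside the old partners, C1-N5 drops from the drawn triple bond to a double bond, and C2-C9 drops to a single bond. C9 keeps its ester group and its methoxymethyl group and becomes a stereocentre in the ring.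

That leaves you with questions that the drawings cannot settle. Do the two new bonds change together or one after the other? Where on the path does the transition state lie? How high is the barrier?

Two conventions come before we walk the path. For the bonds, the bond orders are of Wiberg's kind, in the IAO basis. For the energies, barriers are counted from the complex of the two partners; unless something else is named they are given in electronic energy, in the gas phase, at B3LYP-D3(BJ)/def2-SVP.

Start at the reactant end and keep your eye on the two gaps that must close, the one between the carbon atoms and the one between oxygen and carbon. In the calculation, at 3% of the stretch of the path in which the bonds change the electronic energy at B3LYP-D3(BJ)/def2-SVP in the gas phase is 8.5 kcal/mol above the complex of the two partners, with C1-C2 at 2.56 Å (bond order 0.07), O8-C9 at 2.64 Å (0.04).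

Where is the top of the hill? The computed path says that the transition state comes at 27% of the stretch of the path in which the bonds change. There the reacting atoms form a ring of five atoms, with the ester carbonyl group s-cis to the C2-C9 double bond. How high is it? The climb comes out as a barrier of 12.9 kcal/mol in electronic energy above the complex of the two partners at B3LYP-D3(BJ)/def2-SVP in the gas phase. On the same geometries, a second method returns a barrier of 16.0 kcal/mol in electronic energy above the complex of the two partners at ωB97M-V/def2-TZVP//B3LYP-D3(BJ)/def2-SVP in the gas phase.

Go on past the top toward the product. What is there to look at now? Again the same two contacts, the methylene end C2 against C1 and the substituted C9 against O8, and with them the energy. Further on, at 74% of the stretch of the path in which the bonds change the electronic energy at B3LYP-D3(BJ)/def2-SVP in the gas phase is 12.6 kcal/mol below the complex of the two partners, with C1-C2 at 1.55 Å (bond order 0.94), O8-C9 at 2.01 Å (0.58).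

You can set these lengths and bond orders beside those of the point near the start and read for yourself what each contact has done.

One question is still open, the one about the sequence of the two new bonds. Is there an order? According to the calculation, along the path C1-C2 changes before O8-C9.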